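On the board we have `[C@H]12[C@@H](C=C(CCC(=O)C)[C@H](CC1)C)OC(=O)[C:6]2=[CH2:1].C[C:7](C)C>>C(CC1[C@H](CC[C@@H]2[C@@H](C=1)OC([C:6]2[CH2:1][C:7](C)(C)C)=O)C)C(C)=O`, and we begin with the bonds to be made and broken. C1-C7 forms, joining the two partners. C1-C6 becomes a single bond. No bond breaks as drawn. In kind, the step is an addition of a carbon radical at the unsubstituted end of an alkene that bears a carbonyl group.

Let us look at what surrounds these atoms. C7 is the radical centre of the tert-butyl radical, and it carries three methyl groups. C1 is a methylene carbon, with two hydrogens and a double bond to C6. C6 is bonded to a carbonyl carbon and to a ring carbon that bears one hydrogen. The substrate has a five-membered ring, and that ring holds an oxygen atom and the carbonyl group. In the product, C1 is a methylene link between C6 and C7, and the unpaired electron is drawn on C6.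

So we have some open questions on the board. How close do C1 and C7 stand at the saddle point? How much has C1-C6 stretched there? What is the barrier, and how do the two sides of the step compare?

We take the lengths now. The substrate has C1-C6 of length 1.32 Å at the path's start. The saddle point shows a C1-C7 separation of 2.37 Å at the saddle point, alongside C1-C6 measuring 1.34 Å in the transition state. Then we come to C1-C7 measuring 1.56 Å at the path's product end, alongside C1-C6 measuring 1.48 Å at the product end.

On to the energies: the scale is gas-phase free energy (low modes treated after Grimme, at 298 K and 1 atm), from the complex of the two partners. The origin of both geometries and energies is OrbMol v2 (a neural network potential). For the climb, the computation shows a barrier of 3.6 kcal/mol. For the step as a whole, we read a reaction energy of -22.4 kcal/mol, from the first minimum to the last. The start is one located arrangement of the partners, in one conformer, which need not be the lowest. The potential aims to copy ωB97M-V with def2-TZVPD.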